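`C[C:1]([CH:7]=[CH2:9])=[CH2:6].O=C1OCC[C:4]1=[CH2:5]>>C[C:1]1=[CH:7][CH2:9][CH2:5][C@@:4]2(CCOC2=O)[CH2:6]1`

`FC(F)(F)[C:1]([CH:7]=[CH2:9])=[CH2:6].O=C1OCC[C:4]1=[CH2:5]>>O=C1OCC[C@:4]12[CH2:6][C:1](C(F)(F)F)=[CH:7][CH2:9][CH2:5]2`

The two reactions shown share their class: either one, taken from left to right as drawn, is a Diels-Alder reaction.

The single change between the two structures is the group on C1: a methyl group in the methyl member, a trifluoromethyl group in the trifluoromethyl member. On the left-hand side of each reaction stand two separate molecules. One is an open-chain diene, the four-carbon unit C6, C1, C7, C9, with double bonds C1-C6 and C9-C7 joined by the single bond C7-C1. The other, in both reactions, is a five-membered lactone whose ring carbon C4, next to the carbonyl carbon, carries the methylene end C5 through a double bond. On the right-hand side of each reaction stands one molecule. Two bonds form, C9-C5 and C6-C4, and they close a six-membered carbocycle of C1, C7, C9, C5, C4 and C6. C4 is a spiro centre in the product, shared by that carbocycle and the lactone ring. No pair of labelled atoms bonded on the left-hand side is parted: C9-C7, C1-C6 and C5-C4 each drop to a single bond, and C7-C1 rises to a double bond. On the left-hand side the changed group sits directly on C1, an inner carbon of the diene and an atom whose bonds change. On the right-hand side it sits on C1 again, a ring carbon double-bonded to C7 and next to C6, which carries the new bond C6-C4.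

Neither the level nor the medium changes: each number is a reaction energy at B3LYP-D3(BJ)/def2-SVP in the gas phase; either member's reaction energy is a difference between the separate, relaxed molecules of the two sides: right-hand side less left-hand side; the four numbers rest on the structures optimised at B3LYP-D3(BJ)/def2-SVP, on which the harmonic frequencies are computed at the same level; two reaction energies within 1.0 kcal/mol of each other are too close to call; otherwise the more negative one is named as the lower; in the free energies the temperature is 298.15 K and each molecule is an ideal gas at 1 atm; where two molecules become one, the free motion of two is traded for vibration in one, and the entropy so lost puts the reaction energy in free energy above the electronic one.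

The reaction energies in electronic energy are -47.5 kcal/mol (the methyl member) and -50.5 kcal/mol (the trifluoromethyl member): the trifluoromethyl member is lower in reaction energy by 3.0 kcal/mol.

In free energy the methyl member shows a reaction energy of -28.3 kcal/mol, the trifluoromethyl member one of -31.2 kcal/mol, so that the trifluoromethyl member lies 2.9 kcal/mol lower.

Run the trifluoromethyl member's reaction forwards and the methyl member's backwards, on paper: the energy of that exchange is the trifluoromethyl member's reaction energy less the methyl member's.

From electronic energy to free energy, +19.2 kcal/mol is the shift of the methyl member's reaction energy and +19.3 kcal/mol that of the trifluoromethyl member's; the difference reads -3.0 kcal/mol in electronic energy and -2.9 kcal/mol in free energy and so changes by 0.1 kcal/mol.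

For this class the count runs over 3,577 pairs, which draw on 3,821 reactions: signs aside, the median is 18.9 kcal/mol for a reaction energy's shift and 0.4 kcal/mol for a difference's change, and 0.8 kcal/mol bounds the change in eight pairs out of ten; 2,301 pairs can be ranked in electronic energy, and in free energy the ranking is unchanged in 2,071, reversed in none and lost, as too close, in 230; that count includes this pair.

On a further pair from this class, no correction is applied: the difference in electronic energy is taken over in free energy, and eight times out of ten that misses by 0.8 kcal/mol or less; the ranking is kept in 2,071 of 2,301 ranked pairs; the 0.4 kcal/mol of a difference compares with 18.9 kcal/mol for a reaction energy on its own: at least double; the 0.8 kcal/mol reflects how the differences scatter, not how accurate the harmonic treatment is.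

In this pair the difference changes by 0.1 kcal/mol, within the rule's 0.8 kcal/mol; the trifluoromethyl member stays the lower member, in electronic energy and in free energy.

How often such an estimate holds was counted on some computed cases of the class; for further cases it may hold less often.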